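`C/[N:6]=[N+:5](\C)[N-:4]C(=O)C(F)(F)F.C1CC1[CH:9]=[CH2:8]>>C[N:6]1[N:5](C)[N:4](C(=O)C(F)(F)F)[CH2:8][C@H:9]1C1CC1`

`C/[N:6]=[N+:5](\C)[N-:4]C(=O)C(F)(F)F.C=CC[CH:9]=[CH2:8]>>C=CC[C@@H:9]1[N:6](C)[N:5](C)[N:4](C(=O)C(F)(F)F)[CH2:8]1`

The two reactions shown share their class: either one, taken from left to right as drawn, is a 1,3-dipolar cycloaddition of an azimine to an alkene.

Both reactions use the same azimine on the left-hand side: a chain of three nitrogens, N6, N5 and N4, with a methyl group on N6, a methyl group on N5 and a trifluoroacetyl group on N4. N5 carries the formal positive charge and N4 the formal negative charge. The second molecule on the left is a terminal alkene in each case, with the double bond C9-C8; C8 is the methylene end, and C9 carries one hydrogen and the varied group. The right-hand side of each reaction is one molecule, built on a saturated five-membered ring of three nitrogens and two carbons. It has two bonds that the left-hand side lacks: N6-C9 forms and N4-C8 forms. N6-N5 drops to a single bond, and C9-C8 drops to a single bond. The formal charges on N5 and N4 are gone.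

The one group that is changed stands on C9. In the cyclopropyl member it is a three-membered carbon ring, joined to C9 through one ring carbon. In the allyl member it is a three-carbon chain, joined to C9 through its methylene carbon, with a carbon-carbon double bond at its other end. On the left-hand side the group sits on the alkene carbon C9; on the right-hand side it sits on the ring carbon C9, which is bonded to N6 and C8. In both members it stands directly on an atom whose bonds change, and the double bond of the allyl group starts one carbon away from C9.

A difference of 1.0 kcal/mol or less is too close to call; above that, the lower reaction energy is the more negative or less positive one; only the medium changes; the reaction energies stay electronic and at B3LYP-D3(BJ)/def2-SVP; a reaction energy is, for both members, the difference between the separate, relaxed molecules of the two sides, left-hand side subtracted from right-hand side; in the solvent model no structure is relaxed again: reactants and products stand as optimised in the gas phase.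

In the gas phase, -42.8 kcal/mol is computed as the reaction energy of the cyclopropyl member, -45.6 kcal/mol as that of the allyl member; the two differ by 2.8 kcal/mol, with the allyl member the lower.

In a conductor-like polarizable continuum model of acetonitrile the reaction energy of the cyclopropyl member is -36.2 kcal/mol and that of the allyl member -39.7 kcal/mol, so that the allyl member lies 3.5 kcal/mol lower.

The allyl member's reaction energy less the cyclopropyl member's equals the energy of an exchange on paper, in which the allyl member's reaction runs forwards and the cyclopropyl member's backwards.

As the medium changes, the cyclopropyl member's reaction energy shifts by +6.6 kcal/mol, the allyl member's by +5.9 kcal/mol; the difference reads -2.8 kcal/mol in the gas phase and -3.5 kcal/mol in the conductor-like model of acetonitrile and so changes by 0.7 kcal/mol.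

For 289 pairs from 214 reactions of the class, 1.0 kcal/mol is the median size of a difference's change, 6.1 kcal/mol that of a reaction energy's shift; in eight pairs out of ten the change is 1.7 kcal/mol or less; of 224 pairs with a lower member in the gas phase, that member is still the lower in the conductor-like model of acetonitrile in 193, the other one in 1, and the call is too close in 30; that count includes this pair.

For a pair of the class that was not counted, the difference in the gas phase is kept as the estimate in the conductor-like model of acetonitrile, with 1.7 kcal/mol either way covering eight cases out of ten; the ranking is kept in 193 of 224 ranked pairs; single reaction energies are shifted at least twice as much, 6.1 kcal/mol against 1.0 kcal/mol in the median; agreement between the two settings is counted; the accuracy of the continuum model is a separate matter.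

The rule, applied to this pair, misses by 0.7 kcal/mol, within the 1.7 kcal/mol allowed; in the gas phase as in the conductor-like model of acetonitrile, the lower reaction energy belongs to the allyl member.

How often such an estimate holds was counted on some computed cases of the class; for further cases it may hold less often.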